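I have two bonds to deal with in this reaction: `COc1cc2c(cc1OC)CCN(C2)C(=O)[C@H]1C[N:8](CCC1)Cc1ccccc1.C[CH2:6][Br:4]>>COc1cc2c(cc1OC)CN(C(=O)[C@@H]1CCC[N@@+:8](Cc3ccccc3)([CH2:6]C)C1)CC2.[Br-:4]`. N8-C6 forms. C6-Br4 breaks. N8 is the ring nitrogen of the substrate and bears a benzyl group. C6 is the methylene carbon of the bromoethane. In the product N8 has four carbon neighbours and a formal positive charge, and Br4 is bromide. The drawing shows a displacement of halide from an alkyl halide by a tertiary amine.

How high is the saddle point? That question splits at once. Which kind of energy do I quote? From where do I count? I take them one at a time.

For the numbers I fix the setting: gas-phase electronic energy, with barriers counted from the separate molecules, except where stated. Both geometries and energies were taken from a neural network potential named OrbMol v2. I begin with the bare value. The step has a barrier of 22.8 kcal/mol in electronic energy above the separated molecules. The barrier is that of a single starting conformer.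

Next, the kind of energy. Electronic energy is my base, and I go on to free energy. The treatment of low modes after Grimme gives each vibration an entropy between that of a harmonic oscillator and that of a free rotor, closer to the rotor the softer the vibration, while zero-point energy and enthalpy stay harmonic. The same saddle point carries a barrier of 37.4 kcal/mol in free energy (298 K and 1 atm, Grimme's treatment of low modes) above the separated molecules. I note the shift as well. In free energy, the barrier counted from the separate molecules stands 14.6 kcal/mol above its value in electronic energy.

Now the zero. Two partners give me two places to count from, and the separate molecules are one of them. I return to electronic energy for the other. There the step has a barrier of 27.4 kcal/mol in electronic energy above the complex of the two partners. The electronic barrier is 4.6 kcal/mol higher from the complex of the two partners than from the isolated molecules. I turn to free energy once more, and this step shows a barrier of 29.5 kcal/mol in free energy above the partners' complex. The potential imitates ωB97M-V/def2-TZVPD.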